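Let me start with the drawing. One molecule, `C=C[C:2](=[N+:3]=[N-:9])C(=O)OC`, has a diazo carbon, C2. C2 carries two groups: a vinyl group and a methyl ester group. C2 is double-bonded to N3, and N3 is double-bonded to the terminal nitrogen, N9. N3 bears the formal plus charge and N9 the formal minus charge. The other molecule, `[CH:6]#[C:7]Cc1ncco1`, has a terminal alkyne. C6 carries the hydrogen and C7 is the inner alkyne carbon. C7 carries a methylene group, and that methylene group links to an oxazole ring at the carbon between its nitrogen and its oxygen.

The reaction I have to follow is `C=C[C:2](C(=O)OC)=[N+:3]=[N-:9].c1coc(C[C:7]#[CH:6])n1>>C=C[C@@:2]1(C(=O)OC)[N:3]=[N:9][CH:6]=[C:7]1Cc1ncco1`. As drawn, from left to right, this step is a 1,3-dipolar cycloaddition of a diazo compound to an alkyne.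

Now I read off the bonds. C2 joins C7, so C2-C7 is a new bond. N9 joins C6, so N9-C6 is a new bond. That makes two bonds that form, and I find none that breaks outright. C2-N3 drops to a single bond. C7-C6 is drawn triple on the left and double on the right. The drawn product has a five-membered ring. It holds C2, N3, N9, C6 and C7. C2 now holds the vinyl group, the ester group, N3 and C7. C6 keeps its hydrogen.

I need two conventions now. Charges are IAO charges and bond orders are Wiberg bond orders in the IAO basis. What follows is electronic energy at B3LYP-D3(BJ)/def2-SVP in the gas phase, with each barrier counted from the complex of the two partners, wherever nothing else is named.

I follow the path from the reactant end. The atoms to watch are C2, C7, N9 and C6. At 3% of the stretch of the path in which the bonds change, the electronic energy at B3LYP-D3(BJ)/def2-SVP in the gas phase is 12.6 kcal/mol above the complex of the two partners, with C2-C7 at 2.66 Å (bond order 0.05), N9-C6 at 2.47 Å (0.07).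

Where does the transition state lie? The transition state is reached at 37% of the stretch of the path in which the bonds change.

How high is that saddle point? The calculation finds a barrier that comes to 22.6 kcal/mol above the complex of the two partners, in electronic energy at B3LYP-D3(BJ)/def2-SVP in the gas phase. Right beside it I set a barrier that comes to 25.8 kcal/mol above the complex of the two partners, in electronic energy at ωB97M-V/def2-TZVP//B3LYP-D3(BJ)/def2-SVP in the gas phase.

How far have the two forming bonds come at the transition state? Early or late is judged here by the bond orders: on average the two forming bonds have come 30% of their way at the transition state (early under 40%, late over 60%), which makes it early; the place on the way, in per cent of the stretch, is a second measure.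

I note the shape of the profile too. The path runs in one stage.

Then I read C2-C7 and N9-C6 again, on the product side of the saddle point. At 97% of the stretch of the path in which the bonds change, the electronic energy at B3LYP-D3(BJ)/def2-SVP in the gas phase is 23.4 kcal/mol below the complex of the two partners, with C2-C7 at 1.65 Å (bond order 0.89), N9-C6 at 1.52 Å (1.03). From the point at 97% of that stretch the energy has 8.2 kcal/mol yet to fall to the minimum at the product end of the path. In the calculation, the step as a whole carries a reaction energy that comes to -31.6 kcal/mol between the minima at the two ends of the path, in electronic energy at B3LYP-D3(BJ)/def2-SVP in the gas phase.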